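Look at what sits on the reacting atoms in `[CH3:9][C:1][Br:8]>>[CH2:9]=[CH:1][Br:8]`. C1 carries a bromine, Br8, and it is bonded to C9, the carbon of a methyl group. The step drawn here, read from left to right, is a 1,2-shift of hydrogen in a singlet carbene.

What do you have on the left, then? A chain of three heavy atoms, C9, C1 and Br8, with no ring anywhere and no formal charge on any atom. How many bonds does C1 have as drawn? Two: one to C9 and one to Br8, and it bears no hydrogen. How many hydrogens does C9 have? Three, and one of them is called H9 here. That is the atom to watch, the one hydrogen in this step that changes its partner. The other two stay on C9 on both sides of the arrow. Br8 stays on C1 on both sides as well.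

Is a second molecule involved? No: the step happens within one molecule, no other reagent is drawn, and both sides hold the same atoms. Which bonds must change? H9-C9 breaks and H9-C1 forms, in the same step, while C9-C1, a single bond in the reactant, rises to a double bond. What do you get on the right? Bromoethene, with its new double bond C9-C1, and with C1 now bearing the former H9 beside Br8, while C9 has become a methylene end.

Barriers from the reactant at its lowest located minimum, in electronic energy, in the gas phase, on geometries optimised at B3LYP-D3(BJ)/def2-SVP. 12.1 kcal/mol at B3LYP-D3(BJ)/def2-SVP, 10.9 kcal/mol at ωB97M-V/def2-TZVP: this step's barrier moves by -1.2 kcal/mol between the two. In its class, 117 steps computed alike, the same change comes to +0.8 kcal/mol in the median and to between -0.7 kcal/mol and +2.2 kcal/mol in eight of ten: this step lies under the lower end of that span. For a next step of this class computed alike: add the class's median to the barrier at B3LYP-D3(BJ)/def2-SVP and allow for 1.5 kcal/mol: in eight of ten or more of these steps the sum lay that near the barrier at ωB97M-V/def2-TZVP. On this step itself 12.1 kcal/mol with the median added gives 12.9 kcal/mol, 2.0 kcal/mol from the 10.9 kcal/mol at ωB97M-V/def2-TZVP: outside that allowance; without the median added the miss is 1.2 kcal/mol; this step is one of the 117 steps counted.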